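`Br[CH2:1][C:4]([CH:8]=[N+:3]=[N-:7])=[O:2]>>[N:7]#[N:3].Br[CH2:1][CH:8]=[C:4]=[O:2]`

`Cl[CH2:1][C:4]([CH:8]=[N+:3]=[N-:7])=[O:2]>>[N:7]#[N:3].Cl[CH2:1][CH:8]=[C:4]=[O:2]`

Read from left to right, both reactions drawn here are of one class: each is a Wolff rearrangement.

What stays the same in both reactions is the skeleton: a diazo ketone whose carbonyl carbon C4, double-bonded to O2, carries the diazo carbon C8 on one side and the methylene carbon C1 on the other, with N3 and N7 attached to C8 in that sequence. In the bromo member and the chloro member alike, C1-C8 forms, while C1-C4 and C8-N3 break; C4-C8 rises to a double bond and N3-N7 to a triple bond. The one group that is changed is the halogen: a bromine atom in the bromo member, a chlorine atom in the chloro member. It sits on C1, an atom that gains one bond and loses another, and its own bond to C1 is drawn intact on both sides. The products are dinitrogen, made up of N7 and N3, and a ketene in which C4 is double-bonded to both O2 and C8, with C8 carrying the halogen-bearing methylene group of C1.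

Every barrier below is an electronic energy in the gas phase; a gap is called only where it is larger than 1.0 kcal/mol; either member's barrier starts from the reactant at its lowest located minimum; one set of geometries, from B3LYP-D3(BJ)/def2-SVP, serves both levels.

For the bromo member the barrier at B3LYP-D3(BJ)/def2-SVP is 46.7 kcal/mol, for the chloro member it is 49.0 kcal/mol: the bromo member has the lower barrier, by 2.3 kcal/mol.

The barriers at B3LYP-D3(BJ)/def2-TZVP are 40.9 kcal/mol for the bromo member and 42.6 kcal/mol for the chloro member; the bromo member's is the lower by 1.7 kcal/mol.

The barriers move by -5.8 kcal/mol for the bromo member and by -6.4 kcal/mol for the chloro member between B3LYP-D3(BJ)/def2-SVP and B3LYP-D3(BJ)/def2-TZVP; the gap, the chloro member's barrier less the bromo member's, goes from +2.3 kcal/mol to +1.7 kcal/mol: a move of 0.6 kcal/mol.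

With 135 pairs of 108 reactions of this class counted, 5.9 kcal/mol is the median size of a barrier's move and 0.6 kcal/mol that of a gap's; eight of ten gaps move by 1.1 kcal/mol or less; among the 64 pairs with a called gap at B3LYP-D3(BJ)/def2-SVP the order is the same at B3LYP-D3(BJ)/def2-TZVP for 52, the other way round for none and too close to call for 12; this pair is among those counted.

If a further pair of this class is in question, the gap at B3LYP-D3(BJ)/def2-SVP stands for the gap at B3LYP-D3(BJ)/def2-TZVP, give or take 1.1 kcal/mol in eight cases of ten; a barrier by itself moves by 5.9 kcal/mol in the median, at least twice as far as a gap (0.6 kcal/mol); the 1.1 kcal/mol comes from the spread of the gaps' moves and says nothing of the error of either level.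

For this pair the gap's move is 0.6 kcal/mol: within the 1.1 kcal/mol that covers eight cases of ten; the bromo member has the lower barrier at B3LYP-D3(BJ)/def2-SVP and at B3LYP-D3(BJ)/def2-TZVP alike: the order holds.

How often such an estimate holds was counted on some computed cases of the class; for further cases it may hold less often.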